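`C1COC([C@@H:9]([CH2:1][CH:7]=[CH2:6])[CH:4]=[CH2:3])O1`

Student: In this rearrangement of a diene that carries a dioxolane ring, what happens to the bonds along the way, and how high is the hill?

Tutor: Begin with the bonds. C6-C3 forms and C1-C9 breaks. Alongside these, C7-C1 rises to a double bond and C9-C4 rises to a double bond, while C6-C7 drops to a single bond and C4-C3 drops to a single bond. Here is the whole change with labels: `C1COC([C@@H:9]([CH2:1][CH:7]=[CH2:6])[CH:4]=[CH2:3])O1>>C1COC(/[CH:9]=[CH:4]/[CH2:3][CH2:6][CH:7]=[CH2:1])O1`.

Now read the reactant, `C1COC([C@@H:9]([CH2:1][CH:7]=[CH2:6])[CH:4]=[CH2:3])O1`. C9 is the carbon attached to the dioxolane ring. It carries two arms. One is the allyl arm, running from C1 through C7 to the terminal methylene C6. The other is the vinyl arm, C4 and its terminal methylene C3. The two terminal carbons, C6 and C3, are the ones that become joined, and the link between C9 and the allyl arm is given up. In the product, `C1COC(/[CH:9]=[CH:4]/[CH2:3][CH2:6][CH:7]=[CH2:1])O1`, the carbon next to the dioxolane ring is part of a double bond, and C1 has become a terminal methylene. The dioxolane ring itself is the same five-membered ring on both sides of the arrow.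

The reacting atoms C1, C7, C6, C3, C4 and C9 form a ring of six atoms at the transition state, and its shape in the calculation is a boat.

That leaves several things open. How many stages does the path have? Where on it does the transition state lie? How do the two sigma bonds stand relative to each other there? How high is the barrier?

Two conventions are needed. For the bonds, by bond order is meant the Wiberg bond order in the IAO basis. For the energies, barriers are counted from the minimum at the reactant end of the path; unless something else is named they are given in electronic energy, in the gas phase, at B3LYP-D3(BJ)/def2-SVP.

As for the course of the path, the path runs in one stage. Look at the reactant end of it, at the gap between the two methylene ends and at the bond from C9 to the allyl arm: at 3% of the stretch of the path in which the bonds change the electronic energy at B3LYP-D3(BJ)/def2-SVP in the gas phase is 18.6 kcal/mol above the minimum at the reactant end of the path, with C6-C3 at 2.70 Å (bond order 0.03), C1-C9 at 1.69 Å (0.89).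

Next comes the top. According to the computed path, the transition state comes at 51% of the stretch of the path in which the bonds change, and judged by how far the bond changes have come, the transition state is central. For the two sigma bonds at that place, C1-C9 is further along than C6-C3 at the transition state. Each has its own midpoint: C1-C9 reaches half of its change at 43% of the stretch of the path in which the bonds change, and C6-C3 reaches half of its change at 58% of that stretch.

Beyond the top, look at the same two distances again: at 76% of the stretch of the path in which the bonds change the electronic energy at B3LYP-D3(BJ)/def2-SVP in the gas phase is 31.1 kcal/mol above the minimum at the reactant end of the path, with C6-C3 at 1.95 Å (bond order 0.73), C1-C9 at 2.46 Å (0.11).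

Now the height. The path's own summit amounts to a 38.8 kcal/mol barrier in electronic energy above the minimum at the reactant end of the path at B3LYP-D3(BJ)/def2-SVP in the gas phase. An energy evaluated on the same geometries with the second method yields a 46.6 kcal/mol barrier in electronic energy above the minimum at the reactant end of the path at ωB97M-V/def2-TZVP//B3LYP-D3(BJ)/def2-SVP in the gas phase.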